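Trace the step that joins `COC(=O)CC#[N+][S-]` and `CC(=O)CC(F)(F)F` along its path, and state where the transition state lies and how high the barrier is.

The answer begins at the reactant end of the path, with the two partners as drawn: `COC(=O)C[C:4]#[N+:2][S-:6].C[C:7](CC(F)(F)F)=[O:8]>>COC(=O)C[C:4]1=[N:2][S:6][O:8][C@:7]1(C)CC(F)(F)F`.

The step drawn here, read from left to right, is a 1,3-dipolar cycloaddition of a nitrile sulfide to a carbonyl group. This way round is one of two ways in which these two partners could add; calculation alone does not settle which way such partners take in an experiment.

In the left-hand partner, C4 is triple-bonded to N2, and N2 is bonded to S6; N2 carries the positive formal charge and S6 the negative one. C4 also bears a methylene group, and that methylene carries the ester group. In the right-hand partner, C7 is double-bonded to O8 and bears a methyl group and a second methylene group, which carries the trifluoromethyl group.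

The drawing asks for two new bonds, C4-C7 and S6-O8. C7-O8 drops to a single bond. C4-N2 is drawn triple on the left side of the arrow and double on the right. The ring of the drawn product has five members. Its atoms run C4, N2, S6, O8, C7 and back to C4. The drawn product carries no formal charge.

What is open is where the transition state lies on the path, how far the new bonds have come there, and how high the barrier stands. For the energies, unless something else is named, barriers are counted from the complex of the two partners and given in electronic energy, in the gas phase, at B3LYP-D3(BJ)/def2-SVP. For the bonds, the bond orders are of Wiberg's kind, in the IAO basis. The path has a single stage.

The distances to watch on the path are those between C4 and C7 and between S6 and O8. At 23% of the stretch of the path in which the bonds change, the electronic energy at B3LYP-D3(BJ)/def2-SVP in the gas phase is 22.1 kcal/mol above the complex of the two partners, with C4-C7 at 2.36 Å (bond order 0.14), S6-O8 at 2.57 Å (0.10).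

Where does the transition state lie? The transition state lies at 48% of the stretch of the path in which the bonds change. How far have the two new bonds come there? The two forming bonds have made 40% of their change in bond order at the transition state, on average: by that measure (under 40% early, over 60% late) it is central; where it lies on the way, in per cent of the stretch, is another measure.

How high is the climb to it? The calculation finds a barrier that comes to 27.7 kcal/mol in electronic energy above the complex of the two partners at B3LYP-D3(BJ)/def2-SVP in the gas phase. Beside it stands a barrier that comes to 30.3 kcal/mol in electronic energy above the complex of the two partners at ωB97M-V/def2-TZVP//B3LYP-D3(BJ)/def2-SVP in the gas phase.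

Back to C4 and C7, and to S6 and O8. At 49% of the stretch of the path in which the bonds change, the electronic energy at B3LYP-D3(BJ)/def2-SVP in the gas phase is 27.7 kcal/mol above the complex of the two partners, with C4-C7 at 1.99 Å (bond order 0.45), S6-O8 at 2.39 Å (0.30).

The point at 49% of that stretch is not the path's end: its energy stands 29.9 kcal/mol above the minimum at the product end of the path. The step as a whole comes with a -2.2 kcal/mol reaction energy in electronic energy between the minima at the two ends of the path at B3LYP-D3(BJ)/def2-SVP in the gas phase. B3LYP-D3(BJ)/def2-SVP puts this step's reaction energy too high: on the same geometries ωB97M-V/def2-TZVP gives -14.5 kcal/mol.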